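`CC(C)Oc1ccc([CH2:5][c:6]2[n:4][o:7][c:3](=O)[o:8]2)cc1`

Notes to self. C5 is a methylene carbon with two neighbours beyond its hydrogens: a benzene ring that carries an isopropoxy group at the para position, and C6, a carbon of a heterocycle. The step as drawn: `CC(C)Oc1ccc([CH2:5][c:6]2[n:4][o:7][c:3](=O)[o:8]2)cc1>>CC(C)Oc1ccc([CH2:5][N:4]=[C:6]=[O:8])cc1.O=[C:3]=[O:7]`. As drawn, from left to right, this step is a loss of carbon dioxide from a dioxazolone to an isocyanate (the Lossen type).

On the left stands one molecule. Its heterocycle is a five-membered ring of one nitrogen, two oxygens and two carbons. The ring atoms run C6, N4, O7, C3, O8 and close back onto C6, and C3 also bears a carbonyl oxygen outside the ring, an atom with no label. On the right stand two molecules. One is the isocyanate: the atoms line up as C5, N4, C6, O8, with the aryl-bearing methylene at one end and O8 at the other. The other is carbon dioxide, built from C3, O7 and the unlabelled carbonyl oxygen.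

Now the bonds. C5-N4 forms. C5-C6 breaks, so C5 passes from C6 to N4. N4-O7 breaks, which leaves O7 bonded to C3 alone. C3-O8 breaks, which leaves O8 bonded to C6 alone. O7-C3 rises to a double bond. C6-O8 rises to a double bond. On the right, C6 has N4 and O8 as its neighbours, and N4 has C5 and C6.

Electronic energies in the gas phase are used throughout; the geometries come from B3LYP-D3(BJ)/def2-SVP and stay the same at both levels; by reaction energy is meant the difference between the separate, relaxed molecules of the two sides. This step's reaction energy reads -38.3 kcal/mol at B3LYP-D3(BJ)/def2-SVP and -35.2 kcal/mol at ωB97M-V/def2-TZVP, a shift of +3.1 kcal/mol. Within the class, over 256 counted steps, the shift has its median at +3.1 kcal/mol; +2.8 kcal/mol to +3.5 kcal/mol holds eight of ten; among those counted, this step lies inside that span. For a further step of this class, the class's rule gives its reaction energy at ωB97M-V/def2-TZVP as the one at B3LYP-D3(BJ)/def2-SVP plus 3.1 kcal/mol, usually to within 0.4 kcal/mol (how far the span above reaches from its median); such a margin covers the move from one level to the other and says nothing of the error left at the second. On this step -38.3 kcal/mol plus 3.1 kcal/mol gives -35.2 kcal/mol, which is the value computed at ωB97M-V/def2-TZVP to the tenth.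

How often such an estimate holds was counted on some computed cases of the class; for further cases it may hold less often.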